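Put yourself beside the forecaster, who saw only this: `C[CH2:4][CH2:9][OH:8].N/[N:1]=[CH:2]\O>>[O:8]=[CH2:9].C[CH2:4][CH:2](O)[NH:1]N`. The forecaster thought of a cyclic group transfer with an alkyl carbon as the migrating group. Before we follow that thought, let us settle who is who. Partner A is `C[CH2:4][CH2:9][OH:8]`, which bears H8, C4, O8 and C9, and partner B is `N/[N:1]=[CH:2]\O`, which bears N1 and C2.

Now read the drawing with me. What do you see in partner A? O8 carries H8 and is bonded to C9, C9 is bonded to C4, and C4 carries a methyl group. What do you see in partner B? N1 is double-bonded to C2, C2 carries a hydroxyl group, and N1 carries an amino group. The two products are `[CH2:9]=[O:8]` and `C[CH2:4][CH:2](O)[NH:1]N`. Compare the two sides and you can list the changes yourself. C4-C2 forms and H8-N1 forms, while C9-C4 breaks and O8-H8 breaks. C9-O8 rises to a double bond, and C2-N1 drops to a single bond. Walk around the reacting atoms and you pass H8, O8, C9, C4, C2 and N1, a ring of six.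

How high should the climb be? The forecaster expected a carbon-for-hydrogen transfer of this kind to be very costly. The forecaster reasoned that a saturated carbon-carbon single bond must be broken while a new carbon-carbon bond forms at a distant site. The forecaster argued that the migrating carbon would be poorly suited to bridging two centers at once. The hydrogen transfer and the growing carbonyl character on C9 were expected to give some compensation. The forecaster concluded that the transition state should still sit high.

What shape should that transition state have? The forecaster reasoned that the step would trade a carbon-nitrogen double bond and an oxygen-hydrogen bond for a carbon-oxygen double bond and a nitrogen-hydrogen bond. The forecaster judged that trade to be roughly a wash. The forecaster concluded that the transition state should be neither markedly early nor late but central. It pictured the forming carbon-carbon bond as still long and the hydrogen roughly midway between oxygen and nitrogen.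

Now leave the drawing and open the calculation. At the saddle point you find a single imaginary frequency of 487i cm-1. The path has a single stage.

How far apart are the two carbons that join? The optimised structure has a C4-C2 distance of 2.40 Å at the transition state; the forecast of 2.20 Å for C4-C2 came out 0.20 Å too short.

And where is the hydrogen? The product end of the path has an H8-N1 distance of 1.02 Å at the product end of the path, and the saddle point has an H8-N1 distance of 1.06 Å at the transition state. The forecast of 1.30 Å for H8-N1 came out 0.24 Å too long.

What about the two bonds that break? At the start of the path you have a C9-C4 distance of 1.53 Å at the reactant end of the path and an O8-H8 distance of 0.98 Å. At the saddle point you have a C9-C4 distance of 2.16 Å at the transition state and an O8-H8 distance of 1.63 Å.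

Which motion carries the imaginary mode? Of the stretching of the four forming and breaking bonds in the imaginary mode, O8-H8 makes up 40%, and of the stretching of the four forming and breaking bonds in the imaginary mode, C9-C4 makes up 32%.

Lengths are one measure, and bond orders are another. For these, bond orders are Wiberg bond orders in the IAO basis and charges are IAO charges, at B3LYP-D3(BJ)/def2-SVP. Look at the new bonds: the bond order of H8-N1 at the transition state, 0.73, is larger than that of C4-C2, 0.26. Look at the old ones: the bond order of C9-C4 at the transition state, 0.45, is larger than that of O8-H8, 0.14. Now put each bond on its own scale, from where it begins to where it ends. C4-C2 has made 27% of its change in bond order at the transition state, and H8-N1 has made 80% of its change in bond order. C9-C4 has made 55% of its change in bond order, and O8-H8 has made 85% of its change in bond order. Along the path O8-H8 and H8-N1 change together. The four forming and breaking bonds have made 62% of their change in bond order on average at the transition state, alongside a synchronicity of 0.77 at the transition state. On the look of the saddle point, the blind forecast that the transition state would be central does not hold: the transition state is late.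

That leaves the energies, and you need their convention: barriers are counted from the complex of the two partners; unless something else is named they are given in electronic energy, in the gas phase, at M06-2X/def2-TZVP//B3LYP-D3(BJ)/def2-SVP.

What does it cost to bring the two partners into their shapes at the saddle point, and what comes back from their contact? The 135.6 kcal/mol of electronic energy to distort partner A, the 25.9 kcal/mol of electronic energy to distort partner B and the electronic interaction energy of -93.6 kcal/mol between them add up to the barrier of 67.9 kcal/mol in electronic energy above the separated molecules at B3LYP-D3(BJ)/def2-SVP in the gas phase.

How do the two ends of the path compare? The calculation gives a 17.7 kcal/mol reaction energy in electronic energy between the minima at the two ends of the path at M06-2X/def2-TZVP//B3LYP-D3(BJ)/def2-SVP in the gas phase. At this level and between these minima, the step comes out more uphill than the forecaster's guess of roughly a wash.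

And the height of the saddle point itself? The climb comes out as a barrier of 84.4 kcal/mol in electronic energy above the complex of the two partners at M06-2X/def2-TZVP//B3LYP-D3(BJ)/def2-SVP in the gas phase. The blind forecast of 58.0 kcal/mol for the barrier in electronic energy above the complex of the two partners at M06-2X/def2-TZVP//B3LYP-D3(BJ)/def2-SVP in the gas phase came out 26.4 kcal/mol too low.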